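`c1c(c(c(S(=O)([N:6]2[CH2:5][CH2:2][N:4]([CH2:1][CH2:7]2)[CH2:3]C)=O)c(c1)Cl)O)NC(=O)Nc1c(c(ccc1)F)Cl`

You are looking at a piperazine ring and a pair of benzene rings, strung in a line. A sulfonyl group joins N6 of the piperazine ring to the first benzene ring, which also carries a chlorine, a hydroxyl group and a urea link. That urea link leads to the second benzene ring, which bears a chlorine and a fluorine. On the far side of the piperazine ring, N4 holds an ethyl group, attached through C3. Here is the molecule: `c1c(c(c(S(=O)([N:6]2[CH2:5][CH2:2][N:4]([CH2:1][CH2:7]2)[CH2:3]C)=O)c(c1)Cl)O)NC(=O)Nc1c(c(ccc1)F)Cl`

What moves? The step is a piperazine ring moving out of its chair. The atoms to follow are C2-C5-N6-C7-C1-N4, the whole of that ring, while the sulfonyl group and the ethyl group ride along on it. The energies and coordinates were produced by a neural network potential named OrbMol v2.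

The forecaster saw the drawing and the motion and began with the ring's nitrogens, which behave differently. N6 carries the aryl sulfonyl group, so the forecaster took it to be flattened, with its lone pair drawn toward sulfur, and judged that this softened the torsions about N6 and made the ring easier to pucker than a plain saturated one. N4 was read as pyramidal, its ethyl group starting axial through C3, and that start seemed already strained by contacts with the axial hydrogens on C5 and C7 across the ring. Leaving the chair looked to require eclipsing around C1-C7 and C2-C5 above all, while torsions about carbon-nitrogen bonds seemed cheaper than in cyclohexane, and the flattened N6 and the raised start were each expected to trim the barrier. The twist-boat was expected to move the ethyl group into a roomier place and win back part of the axial penalty, taking some of the intrinsic cost of a twist-boat off the net climb. The aryl group, with its hydroxyl and chlorine neighbours, was placed away from the ring, with the hydrogen bond from hydroxyl to sulfonyl oxygen surviving, and it was thought to contribute little. The urea arm was judged too remote to matter.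

Now turn to the calculation. What shapes does it find? The two minima are a chair and a twist-boat. C3 on N4 is axial in the starting chair. A chair with an axial group need not be the lower of the ring's two chairs. What happens at the sulfonyl nitrogen along the way? At the saddle point the angle sum at N6 comes to 360°; it is about 355° in the chair and about 355° in the twist-boat. The potential imitates ωB97M-V with def2-TZVPD. And the ring as a whole? The total pucker of the ring goes from 0.54 Å in the chair to 0.58 Å at the saddle and to 0.71 Å in the twist-boat.

Barriers start from the first minimum, in gas-phase electronic energy. What does the step cost? The ring crosses a barrier of 7.1 kcal/mol. One starting conformer lies behind the barrier. And the forecast? The guess for the barrier, 9.2 kcal/mol, came out 2.1 kcal/mol too high. Where does the step end? The end lies 4.7 kcal/mol above the start. The guess for the end minus the start, 4.8 kcal/mol, turned out 0.1 kcal/mol too high. The twist-boat sits behind a return barrier of 2.4 kcal/mol. Other ways out of this chair, and the other chair, were not computed.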